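`F[C:1]1=[CH:5][C@H:8]2O[C@@H:2]1[CH:3]=[CH:9]2>>F[C:1]#[CH:5].o1[cH:8][cH:9][cH:3][cH:2]1`

`COC(=O)C[C:1]1=[CH:5][C@@H:8]2O[C@H:2]1[CH:3]=[CH:9]2>>COC(=O)C[C:1]#[CH:5].o1[cH:8][cH:9][cH:3][cH:2]1`

As drawn, from left to right, either reaction is a retro-Diels-Alder loss of an alkyne from a 7-oxanorbornadiene to a furan.

Both the fluoro member and the (methoxycarbonyl)methyl member share one bicyclic core: a six-membered carbon ring spanned by an oxygen bridge. The oxygen links C2 and C8, and each of these two carbons carries one hydrogen. Two carbon bridges run between them. One consists of C1 and C5, joined by a double bond, with C1 attached to C2 and C5 attached to C8. The other consists of C3 and C9, also joined by a double bond, with C3 attached to C2 and C9 attached to C8. In both members, C8-C5 and C2-C1 break, and no bond forms between atoms that were unconnected. C1-C5 is drawn as a triple bond in the product. C8-C9 and C3-C2 rise to double bonds, and C9-C3 drops to a single bond. The oxygen stays bonded to C2 and C8. The one group that is changed sits directly on C1, an atom that loses a bond: a fluorine atom in the fluoro member, and a chain attached through its methylene carbon in the (methoxycarbonyl)methyl member. C5 carries a hydrogen in both. The products are furan, built from C2, C3, C9, C8 and the oxygen, and a terminal alkyne, built from C1 and C5, which keeps the group on C1.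

Every barrier below is an electronic energy at B3LYP-D3(BJ)/def2-SVP; no lower barrier is named where the two lie within 1.0 kcal/mol; both members' barriers are counted from the reactant at its lowest located minimum; each structure is the one optimised in the gas phase, with the solvent model added by a single-point calculation.

The fluoro member comes to a barrier of 43.5 kcal/mol in the gas phase, the (methoxycarbonyl)methyl member to one of 36.3 kcal/mol: the (methoxycarbonyl)methyl member has the lower barrier, by 7.2 kcal/mol.

The fluoro member's barrier stands at 43.7 kcal/mol and the (methoxycarbonyl)methyl member's at 37.1 kcal/mol in a conductor-like polarizable continuum model of acetonitrile: the two lie 6.6 kcal/mol apart, and the (methoxycarbonyl)methyl member has the lower barrier.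

Going from the gas phase to the conductor-like model of acetonitrile, the barrier of the fluoro member moves by +0.2 kcal/mol, that of the (methoxycarbonyl)methyl member by +0.8 kcal/mol; taken as the (methoxycarbonyl)methyl member's barrier less the fluoro member's, the gap is -7.2 kcal/mol in the gas phase and -6.6 kcal/mol in the conductor-like model of acetonitrile, a move of 0.6 kcal/mol.

For the 202 pairs counted in this class, which 157 reactions make up, a barrier's move has a median size of 0.2 kcal/mol, a gap's move one of 0.3 kcal/mol, and eight of ten gaps move by no more than 0.5 kcal/mol; the order that is called in the gas phase, in 95 pairs, stands in the conductor-like model of acetonitrile in 90, is turned round in none and is too close to call in 5; this pair is among those counted.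

Where a further pair of the class comes in, what the gap is in the gas phase serves as the estimate in the conductor-like model of acetonitrile, and eight of ten stay within 0.5 kcal/mol of that; the barriers themselves move no further in this class: 0.2 kcal/mol in the median against 0.3 kcal/mol; what is counted is what the change of medium does to a pair's gap, not the error of the continuum model.

Worked on this pair: a move of 0.6 kcal/mol, beyond the allowance of 0.5 kcal/mol; the order of the two holds, with the (methoxycarbonyl)methyl member the lower in the gas phase as in the conductor-like model of acetonitrile.

How often such an estimate holds was counted on some computed cases of the class; for further cases it may hold less often.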